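Look at the reacting atoms in `C[Si](C)(C)[N:4]=[N+:5]=[N-:8].O=C[CH:1]=[CH2:2]>>C[Si](C)(C)[N:4]1[N:5]=[N:8][CH2:2][C@@H:1]1C=O`, and start with what sits on them. On the left you have an azide, a chain of three nitrogens: N4 carries a trimethylsilyl group, N5 in the middle has a formal plus charge, and N8 at the end has a formal minus charge. Its partner is a three-carbon aldehyde with a double bond between C1 and C2: C1 bears the aldehyde group and one hydrogen, and C2 is a methylene end. The step drawn here, read from left to right, is a 1,3-dipolar cycloaddition of an azide to an alkene.

What do you find on the right? One molecule, built on a ring of five atoms, three nitrogens and two carbons, in the order N4, N5, N8, C2, C1. Which bonds are new? N4-C1 forms and N8-C2 forms. And which are gone? As drawn, no atom leaves its partner: N4-N5 drops to a single bond and C1-C2 drops to a single bond. The one double bond of the ring lies between N5 and N8, and both formal charges are gone. The trimethylsilyl group on N4 now stands next to C1, the ring carbon with the aldehyde group, and the methylene C2 is bonded to N8. C1 has four different neighbours, and the product is drawn as one stereoisomer.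

Reaction energies are differences between the separate, relaxed molecules of the two sides; all energies are electronic energies in the gas phase; both levels are run on one set of geometries, from B3LYP-D3(BJ)/def2-SVP. From M06-2X/def2-TZVP to ωB97M-V/def2-TZVP this step's reaction energy goes from -18.2 kcal/mol to -21.1 kcal/mol; that is a shift of -2.9 kcal/mol. Within the class, over 636 counted steps, the shift has its median at -3.4 kcal/mol; -4.0 kcal/mol to -2.8 kcal/mol holds eight of ten; this step, one of those counted, lies inside that span. With a further step of this class in hand, take 3.4 kcal/mol off its reaction energy at M06-2X/def2-TZVP to estimate the one at ωB97M-V/def2-TZVP, allowing 0.6 kcal/mol (how far that span reaches from its median); such a margin covers the move from one level to the other and says nothing of the error left at the second. This step by the rule: -18.2 kcal/mol less 3.4 kcal/mol comes to -21.6 kcal/mol; at ωB97M-V/def2-TZVP the calculation gives -21.1 kcal/mol; the two values lie 0.5 kcal/mol apart, inside the margin.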